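`C=C/[CH:9]=[N+:2](/C)[O-:3].C[C:4]([N+](=O)[O-])=[CH2:5]>>C=C[C@@H:9]1[N:2](C)[O:3][CH2:5][C@@:4]1(C)[N+](=O)[O-]`

`C/[CH:9]=[N+:2](/C)[O-:3].C[C:4]([N+](=O)[O-])=[CH2:5]>>C[C@@H:9]1[N:2](C)[O:3][CH2:5][C@@:4]1(C)[N+](=O)[O-]`

As drawn, from left to right, either reaction is a 1,3-dipolar cycloaddition of a nitrone to an alkene.

One change separates the two structures: the group on C9 is a vinyl group in the vinyl member and a methyl group in the methyl member. C9 is an atom that gains a bond in the reaction, so the changed group sits directly on a reacting atom. Everything else in the drawings is identical.

What each molecule is, for my notes. The nitrone has C9 double-bonded to N2, and C9 also carries one hydrogen. N2 carries a methyl group and the positive charge, and O3, bonded to N2, carries the negative charge. The alkene partner is the same molecule in both members: C4 bears a methyl group and a nitro group and is double-bonded to C5, a methylene end.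

Two bonds form in each reaction, C9-C4 and O3-C5, and no bond breaks as drawn. C9-N2 drops to a single bond, and so does C4-C5. Each product has a saturated ring of five atoms, running C9, N2, O3, C5, C4 and back to C9. N2 keeps its methyl group, and C4 keeps its methyl and nitro groups. In the vinyl member's product, the vinyl group stands on C9 with its double bond intact.

All barriers here are electronic energies from one level, B3LYP-D3(BJ)/def2-SVP; at 1.0 kcal/mol or less a gap counts as too close to call; a barrier means, for both members, the height above the separated molecules; both media use one set of geometries, optimised in the gas phase.

In the gas phase the barrier is 3.2 kcal/mol for the vinyl member and 3.8 kcal/mol for the methyl member, a gap of 0.6 kcal/mol: too close to call.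

In a conductor-like polarizable continuum model of acetonitrile one finds a barrier of 5.0 kcal/mol for the vinyl member and of 6.4 kcal/mol for the methyl member, a gap of 1.4 kcal/mol with the vinyl member as the lower.

The change from the gas phase to the conductor-like model of acetonitrile moves the vinyl member's barrier by +1.8 kcal/mol and the methyl member's by +2.6 kcal/mol; the gap, the methyl member's barrier less the vinyl member's, goes from +0.6 kcal/mol to +1.4 kcal/mol: a move of 0.8 kcal/mol.

With 161 pairs of 208 reactions of this class counted, the sizes of the moves have these medians: 2.9 kcal/mol for a barrier, 0.4 kcal/mol for a gap; for eight of ten gaps the move is 1.0 kcal/mol or less; among the 97 pairs with a called gap in the gas phase the order is the same in the conductor-like model of acetonitrile for 78, the other way round for 2 and too close to call for 17; this pair is one of those counted.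

As for a further pair of this class, take the gap in the gas phase as the estimate of the gap in the conductor-like model of acetonitrile, usually to within 1.0 kcal/mol; a single barrier is another matter: its median move, 2.9 kcal/mol, is at least twice the gap's, 0.4 kcal/mol; the 1.0 kcal/mol comes from the spread of the gaps' moves and says nothing of the error of the continuum model.

With 0.8 kcal/mol, the move of this pair's gap lies within the allowance of 1.0 kcal/mol; in the gas phase the two are too close to call; in the conductor-like model of acetonitrile the vinyl member has the lower barrier.

How often such an estimate holds was counted on some computed cases of the class; for further cases it may hold less often.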